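Question: for the ring closure of `[H]/N=[C:1]([NH:4]O)\[C:7](C)=[CH:2]/C` to `[H]/N=C1\[C-](C)[C@H](C)[N@H+]1O`, how does the computed barrier differ among the levels applied to the same set of optimised structures?

Answer. At the saddle point the reacting atoms C1, C7, C2 and N4 form a ring of four atoms. With labels the step is `[H]/N=[C:1](\[C:7](C)=[CH:2]/C)[NH:4]O>>[H]/N=[C:1]1\[C-:7](C)[C@H:2](C)[N@H+:4]1O`. In the reactant, C1 carries the imine nitrogen, the hydroxylamine nitrogen N4 and the alkene carbon C7. C7 bears a methyl group and is drawn with a double bond to C2, which bears a hydrogen and a second methyl group. N4 and C2 are the two ends of the chain N4, C1, C7, C2, and they are unbonded in the reactant. The one new bond is N4-C2, which forms and so closes a four-membered ring in the product. C7-C2 drops to a single bond. As drawn, the product has a positive formal charge on N4, which keeps its hydrogen and its hydroxyl group, and a negative formal charge on C7.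

The saddle point and the minima on both sides of it were optimised at B3LYP-D3(BJ)/def2-SVP; each further level is a single point on those structures. Two things are open. What does going to each of the other two levels do to the barrier? How high is the barrier at each level?

On conventions, the level is B3LYP-D3(BJ)/def2-SVP in the gas phase and the energies are given in electronic energy, unless something else is named; a barrier is counted from the minimum at the reactant end of the path.

The shifts come before the barriers. For the one level, set against B3LYP-D3(BJ)/def2-SVP, M06-2X/def2-TZVP//B3LYP-D3(BJ)/def2-SVP raises the barrier, counted from the minimum at the reactant end of the path, by 2.4 kcal/mol, both in electronic energy in the gas phase. For the other, set against B3LYP-D3(BJ)/def2-SVP, ωB97M-V/def2-TZVP//B3LYP-D3(BJ)/def2-SVP raises the barrier, counted from the minimum at the reactant end of the path, by 1.1 kcal/mol, both in electronic energy in the gas phase.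

Now the barriers themselves, the levels taken in the same order: the barrier in electronic energy above the minimum at the reactant end of the path in the gas phase, always with the saddle point and the minima on both sides as optimised at B3LYP-D3(BJ)/def2-SVP, comes to 65.6 kcal/mol at B3LYP-D3(BJ)/def2-SVP, 68.1 kcal/mol at M06-2X/def2-TZVP and 66.8 kcal/mol at ωB97M-V/def2-TZVP.

There remains the energy of the closed ring against the open chain. At the geometry's own level the calculation finds a reaction energy of 50.4 kcal/mol in electronic energy between the minima at the two ends of the path at B3LYP-D3(BJ)/def2-SVP in the gas phase. The second level yields a reaction energy of 49.3 kcal/mol in electronic energy between the minima at the two ends of the path at M06-2X/def2-TZVP//B3LYP-D3(BJ)/def2-SVP in the gas phase. The third level comes to a reaction energy of 49.0 kcal/mol in electronic energy between the minima at the two ends of the path at ωB97M-V/def2-TZVP//B3LYP-D3(BJ)/def2-SVP in the gas phase.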